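In `C[C:6]1(C)O[C:4](O)=[N:8][C:7]1=O>>C[C:6]1(C)O[C@@:4]1(O)[N:8]=[C:7]=O` one bond has to be made, C6-C4, and one has to be broken, C6-C7. Go round the five-membered ring of the reactant, `C[C:6]1(C)O[C:4](O)=[N:8][C:7]1=O`. C6 carries two methyl groups and is bonded to the ring oxygen and to C7. That oxygen is bonded to C4. C4 carries a hydroxyl group and a double bond to N8. N8 is bonded to C7, and C7, a carbonyl carbon, is bonded back to C6.

The product, `C[C:6]1(C)O[C@@:4]1(O)[N:8]=[C:7]=O`, has a three-membered ring in its place, made of C6, C4 and the oxygen between them. C4 still carries its hydroxyl group, and it now also carries an open chain: N8 is double-bonded to C7, and C7 to its oxygen. So C6 changes partner: it leaves C7 and takes up C4. The methyl groups stay on C6, and the ring oxygen stays bonded to both C6 and C4. N8 also stays bonded to both C4 and C7 on the two sides of the arrow, so the chain of atoms C4, N8, C7 is kept. In the same step C4-N8 drops to a single bond and C7-N8 rises to a double bond. At the transition state the reacting atoms C6, C4, N8 and C7 form a ring of four atoms. The path runs in one stage.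

For the numbers, what follows is electronic energy at B3LYP-D3(BJ)/def2-SVP in the gas phase wherever nothing else is named, with each barrier counted from the minimum at the reactant end of the path. Throughout, by bond order is meant the Wiberg bond order in the IAO basis, by charge the IAO charge.

The atom to watch is C6, with its bonds to C4 and C7. At 6% of the stretch of the path in which the bonds change the electronic energy at B3LYP-D3(BJ)/def2-SVP in the gas phase is 45.7 kcal/mol above the minimum at the reactant end of the path, with C6-C4 at 2.09 Å (bond order 0.02), C6-C7 at 1.74 Å (0.80).

Where does the transition state lie? The transition state lies at 60% of the stretch of the path in which the bonds change. How far have the two bonds at C6 gone there? The two forming and breaking bonds have made 57% of their change in bond order at the transition state, on average: by that measure (under 40% early, over 60% late) it is central; where it lies on the way, in per cent of the stretch, is another measure. How high is that pass? The climb comes out as a 78.0 kcal/mol barrier in electronic energy above the minimum at the reactant end of the path at B3LYP-D3(BJ)/def2-SVP in the gas phase. Beside it stands a 78.3 kcal/mol barrier in electronic energy above the minimum at the reactant end of the path at ωB97M-V/def2-TZVP//B3LYP-D3(BJ)/def2-SVP in the gas phase.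

Back to C6 and its bonds to C4 and C7. At 97% of the stretch of the path in which the bonds change the electronic energy at B3LYP-D3(BJ)/def2-SVP in the gas phase is 61.8 kcal/mol above the minimum at the reactant end of the path, with C6-C4 at 1.60 Å (bond order 0.82), C6-C7 at 2.42 Å (0.02). The point at 97% of that stretch is not the path's end: its energy stands 32.1 kcal/mol above the minimum at the product end of the path. The calculation gives a reaction energy in electronic energy between the minima at the two ends of the path at B3LYP-D3(BJ)/def2-SVP in the gas phase that comes to 29.7 kcal/mol.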